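What sits on the reacting atoms? In `c1coc(/[CH:6]=[CH:2]/[CH:4]=[CH2:1])c1.C1COC([CH:8]=[O:7])O1>>c1coc([C@@H:6]2[CH:2]=[CH:4][CH2:1][O:7][C@@H:8]2C2OCCO2)c1` the carbon chain C1, C4, C2, C6 ends in a methylene group at C1 and carries a furan ring at C6, while the aldehyde carbon C8 bears a five-membered ring with two oxygens and is doubly bonded to O7.

The step drawn here, read from left to right, is a hetero-Diels-Alder reaction of a diene with a heterodienophile.

Which bonds change? Two new bonds form, C6-C8 and C1-O7. C2-C4 rises to a double bond, while C6-C2, C4-C1 and C8-O7 each drop to a single bond. The product holds a six-membered ring with O7 in it.

How high should the climb be? The forecaster reasoned that the furan ring would make C6 the more nucleophilic end (probably a mistake, since this electron-rich ring should give that role to the far end, C1), and that C6 would meet the electrophilic carbon C8. The forecaster judged that an aldehyde with only a mildly withdrawing acetal and no catalyst would be a sluggish partner. It expected a barrier above what an all-carbon partner with a good activating group would give. For the far end of the path, the forecaster reasoned that trading two pi bonds for two sigma bonds should release energy. The forecaster thought that the strong carbon-oxygen pi bond and the lost conjugation of the furan ring would trim that gain.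

Unless the sentence names something else, read every energy as electronic energy at ωB97M-V/def2-TZVP on geometries from B3LYP-D3(BJ)/def2-SVP in the gas phase and every barrier as measured from the separated molecules. The calculation gives a barrier of 20.8 kcal/mol at ωB97M-V/def2-TZVP//B3LYP-D3(BJ)/def2-SVP in the gas phase, in electronic energy, above the separated molecules. The blind forecast of 25.0 kcal/mol for the barrier in electronic energy above the separated molecules at ωB97M-V/def2-TZVP//B3LYP-D3(BJ)/def2-SVP in the gas phase came out 4.2 kcal/mol too high.

From where is the climb counted? The two partners also form a complex, the minimum at the reactant end of the path. From that minimum the computed climb comes to a barrier of 23.7 kcal/mol at ωB97M-V/def2-TZVP//B3LYP-D3(BJ)/def2-SVP in the gas phase, in electronic energy, above the complex of the two partners. The gap between the two zeros can also be read on the geometries' own method. Counted from the complex of the two partners the barrier in electronic energy at B3LYP-D3(BJ)/def2-SVP in the gas phase is 5.0 kcal/mol higher than counted from the separated molecules. One caution: in a basis of this size each partner borrows the other's basis functions once the two are close, which lowers the complex and the transition state by a few kcal/mol against the separated molecules (basis-set superposition).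

What does the choice of method do? The geometries stay fixed while the energy method changes. On the geometries optimised at B3LYP-D3(BJ)/def2-SVP, the saddle point's and those of the minima on both sides, the barrier in electronic energy above the separated molecules in the gas phase comes to 15.8 kcal/mol at B3LYP-D3(BJ)/def2-SVP, 26.4 kcal/mol at B3LYP/6-31G(d), 19.2 kcal/mol at M06-2X/6-311+G(d,p), 13.6 kcal/mol at PBE0-D3(BJ)/def2-SVP and 20.8 kcal/mol at ωB97M-V/def2-TZVP. With B3LYP-D3(BJ)/def2-SVP as the reference, B3LYP/6-31G(d)//B3LYP-D3(BJ)/def2-SVP gives a barrier, counted from the separated molecules, that is 10.6 kcal/mol higher, in electronic energy in the gas phase. With B3LYP-D3(BJ)/def2-SVP as the reference, M06-2X/6-311+G(d,p)//B3LYP-D3(BJ)/def2-SVP gives a barrier, counted from the separated molecules, that is 3.4 kcal/mol higher, in electronic energy in the gas phase, and with B3LYP-D3(BJ)/def2-SVP as the reference, PBE0-D3(BJ)/def2-SVP//B3LYP-D3(BJ)/def2-SVP gives a barrier, counted from the separated molecules, that is 2.2 kcal/mol lower, in electronic energy in the gas phase.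

Last comes the surrounding continuum. The barrier, counted from the separated molecules, rises by 1.1 kcal/mol on the way from the gas phase into a conductor-like polarizable continuum model of toluene, at B3LYP-D3(BJ)/def2-SVP, in electronic energy, and the barrier, counted from the separated molecules, rises by 1.8 kcal/mol on the way from the gas phase into the SMD (solvation model based on density) continuum model of toluene, at B3LYP-D3(BJ)/def2-SVP, in electronic energy. A second medium asks the same question. The barrier, counted from the separated molecules, rises by 2.0 kcal/mol on the way from the gas phase into a conductor-like polarizable continuum model of acetonitrile, at B3LYP-D3(BJ)/def2-SVP, in electronic energy, and the barrier, counted from the separated molecules, rises by 2.2 kcal/mol on the way from the gas phase into the SMD (solvation model based on density) continuum model of acetonitrile, at B3LYP-D3(BJ)/def2-SVP, in electronic energy.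

Where does the step lead? The step has a reaction energy of -24.5 kcal/mol at ωB97M-V/def2-TZVP//B3LYP-D3(BJ)/def2-SVP in the gas phase, in electronic energy, between the separate, relaxed molecules of the two sides. The blind forecast of -20.0 kcal/mol for the reaction energy in electronic energy between the separate, relaxed molecules of the two sides at ωB97M-V/def2-TZVP//B3LYP-D3(BJ)/def2-SVP in the gas phase came out 4.5 kcal/mol too high. Its path has a reaction energy of -17.6 kcal/mol at ωB97M-V/def2-TZVP//B3LYP-D3(BJ)/def2-SVP in the gas phase, in electronic energy, between the minima at the two ends of the path. The same path also shows a reaction energy of -13.0 kcal/mol at B3LYP-D3(BJ)/def2-SVP in the gas phase, in electronic energy, between the minima at the two ends of the path.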